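For the reaction `CCO[C@:5]1(C)[CH:7]=[CH:9][CH2:8]1>>CCO/[C:5](C)=[CH:7]\[CH:9]=[CH2:8]`, which bonds between the labelled atoms have to be made and broken, and what barrier does the calculation give for the step? C5-C8 has to be broken, and no new bond joins two atoms that are apart in the reactant. C5-C7 and C9-C8 each rise to a double bond, and C7-C9 drops to a single bond. As drawn, from left to right, this step is an electrocyclic ring opening of a cyclobutene. The reactant holds a four-membered ring of C5, C7, C9 and C8. C7 and C9 are its two alkene carbons, each carrying one hydrogen, with the ring double bond between them. C8 is the ring's methylene carbon, bonded to C9 and to C5. C5 is the saturated ring carbon that lies opposite C9, and it is a stereocentre with four different neighbours: the ethoxy oxygen, the methyl group, C7 and C8. All the substituents of the ring therefore sit on C5, at one end of the bond that breaks, and the other end, C8, carries two hydrogens. The ethoxy and methyl groups stay attached throughout, and none of their bonds is among those that change. The product is an isomer of the reactant: an open chain in which the ring is gone and the two double bonds C5-C7 and C9-C8 are joined through C7-C9. C5 is now a doubly bonded carbon bearing the ethoxy and methyl groups, and C8 is a methylene end. As drawn, the new C5-C7 double bond has the ethoxy oxygen and C9 on the same side. Both barriers are electronic energies in the gas phase, counted from the reactant at its lowest located minimum, on geometries from B3LYP-D3(BJ)/def2-SVP. At B3LYP/def2-SVP this step's barrier is 43.8 kcal/mol, at B3LYP-D3(BJ)/def2-SVP 42.9 kcal/mol: a move by -0.9 kcal/mol. The class's own record, 208 steps computed alike: a median move of -0.7 kcal/mol, eight of ten from -1.0 kcal/mol to +0.1 kcal/mol: this step lies inside that span. For a next step of this class computed alike: add the class's median to the barrier at B3LYP/def2-SVP and allow for 0.8 kcal/mol: so near the sum came to the barrier at B3LYP-D3(BJ)/def2-SVP in eight of ten or more of these steps. Held against this step: the sum, 43.1 kcal/mol, lies 0.2 kcal/mol from the barrier at B3LYP-D3(BJ)/def2-SVP, 42.9 kcal/mol: inside the allowance.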